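Which bonds have to be made and which broken, label by label, in `[H]/N=[C:2](/C)[O:6]C.C[CH2:8]C>>[H]/N=[C:2](/C)[CH:8](C)C.C[OH:6]`?

Sorted by what happens to the bonds, this step stands with steps that start from two molecules, from a public data set, recomputed at one level, in which likewise a carbon-carbon bond forms, a hydrogen-oxygen bond forms, a carbon-hydrogen bond breaks and a carbon-oxygen bond breaks. In the steps of one class the same bonds change and the same ones share an atom; the members have at most 10 non-hydrogen atoms.

By label, C8-C2 forms, H8-O6 forms, C8-H8 breaks and C2-O6 breaks.

What does the first molecule bring to these bonds? It is `[H]/N=[C:2](/C)[O:6]C`, a methyl imidate. Its carbon C2 bears a methyl group, a double bond to a nitrogen that carries one hydrogen, and O6. O6 links C2 to a methyl group of its own.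

What does the second molecule bring? It is propane, `C[CH2:8]C`. C8 is its middle carbon, bonded to two methyl groups and two hydrogens. H8 is one of these two hydrogens, and the other six hydrogens of the molecule stand on the methyl groups. Both molecules are neutral as drawn, and both are open chains.

How are the reacting atoms arranged at the saddle point? C2, O6, H8 and C8 make up a ring of four atoms, in that order around the ring.

What is new in the products? In the imine `[H]/N=[C:2](/C)[CH:8](C)C`, C2 now bears an isopropyl group, attached through C8, and C8 now bears C2, two methyl groups and one hydrogen. O6 now bears the former H8 and its methyl group, and this second product is methanol, `CO`.

One level throughout, B3LYP-D3(BJ)/def2-SVP, geometries and harmonic frequencies included; 298.15 K, ideal gases at 1 atm each; in this class two molecules meet at the saddle point; each barrier is taken from the separated molecules. Zero-point energy, thermal enthalpy and entropy all change on the way up; the first two changes, and minus the temperature times the third, make the electronic barrier a free energy of activation. This step's barrier goes from 79.5 kcal/mol in electronic energy to 86.1 kcal/mol in free energy: by +6.6 kcal/mol. At the saddle point the two partners travel and tumble as one body; the free motion that is lost shows in the entropy term, +10.7 kcal/mol by itself. 71 of this class's steps give a median correction of +8.2 kcal/mol; their middle four fifths span +6.4 kcal/mol to +9.4 kcal/mol; the step told here lies inside that range. On a further step of the class add 8.2 kcal/mol to the electronic barrier and keep a margin of 1.8 kcal/mol: that held in at least four of five counted steps. This step's own sum, 87.7 kcal/mol, misses the computed 86.1 kcal/mol by 1.6 kcal/mol: inside the margin.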